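The step `C[C:3](=[CH:4][CH-:2][N+:9](c1cccc(Cl)c1)=[CH2:1])[CH3:6]>>C[C:3](/[CH:4]=[CH:2]\[N:9](c1cccc(Cl)c1)[CH3:1])=[CH2:6]` has one bond to make, H6-C1, and one to break, H6-C6. The step drawn here, read from left to right, is a [1,6] shift of hydrogen from a methyl group, cis to the dipole on the far carbon of the vinyl group, to the methylene end of a vinyl azomethine ylide, giving an N-methyl-1-aminodiene. Reading along the named atoms, C6 is bonded to C3, C3 to C4, C4 to C2, C2 to N9 and N9 to C1, so H6 passes between the two ends of a chain of six atoms. The reactant as drawn carries a formal positive charge on N9 and a formal negative charge on C2; the product as drawn carries no formal charges. N9 keeps its aryl ring with the chlorine substituent, and C3 keeps its other methyl group, the one without a label. The drawn bonds of the chain rearrange as well. C6-C3 rises to a double bond, C4-C2 rises to a double bond, C3-C4 drops to a single bond and N9-C1 drops to a single bond. C1 ends as the methyl group on nitrogen, and the product is drawn with C3 and N9 cis across C4-C2.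

The saddle point and the minima on both sides were optimised at B3LYP-D3(BJ)/def2-SVP in the gas phase. Every other level named below is a single point on those geometries. How high is the barrier for this step at each level, and how far do the values lie from the one at the geometry's own level?

Unless the sentence names something else, read every energy as electronic energy at B3LYP-D3(BJ)/def2-SVP in the gas phase and every barrier as measured from the reactant at its lowest located minimum. At the geometry's own level the step has a 4.0 kcal/mol barrier in electronic energy above the reactant at its lowest located minimum at B3LYP-D3(BJ)/def2-SVP in the gas phase. A single point on the same saddle point gives a 5.4 kcal/mol barrier in electronic energy above the reactant at its lowest located minimum at B3LYP/6-31G(d)//B3LYP-D3(BJ)/def2-SVP in the gas phase. The next single point gives the step a 3.8 kcal/mol barrier in electronic energy above the reactant at its lowest located minimum at M06-2X/6-31G(d)//B3LYP-D3(BJ)/def2-SVP in the gas phase. The third gives it a 3.1 kcal/mol barrier in electronic energy above the reactant at its lowest located minimum at ωB97X-D/def2-SVP//B3LYP-D3(BJ)/def2-SVP in the gas phase.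

Now the other end of the path, the product `C=C(C)/C=C\N(C)c1cccc(Cl)c1`. For the whole step, the geometry's own level has a -25.5 kcal/mol reaction energy in electronic energy between the reactant and the product, each at its lowest located minimum at B3LYP-D3(BJ)/def2-SVP in the gas phase. The first single point has a -25.2 kcal/mol reaction energy in electronic energy between the reactant and the product, each at its lowest located minimum at B3LYP/6-31G(d)//B3LYP-D3(BJ)/def2-SVP in the gas phase. The second has a -30.9 kcal/mol reaction energy in electronic energy between the reactant and the product, each at its lowest located minimum at M06-2X/6-31G(d)//B3LYP-D3(BJ)/def2-SVP in the gas phase. The third has a -30.0 kcal/mol reaction energy in electronic energy between the reactant and the product, each at its lowest located minimum at ωB97X-D/def2-SVP//B3LYP-D3(BJ)/def2-SVP in the gas phase.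

The three single-point barriers can now be set against the geometry's own level, in the same order. From B3LYP-D3(BJ)/def2-SVP to B3LYP/6-31G(d)//B3LYP-D3(BJ)/def2-SVP the barrier, counted from the reactant at its lowest located minimum, rises by 1.4 kcal/mol; both barriers are in electronic energy in the gas phase. From B3LYP-D3(BJ)/def2-SVP to M06-2X/6-31G(d)//B3LYP-D3(BJ)/def2-SVP the barrier, counted from the reactant at its lowest located minimum, moves by 0.2 kcal/mol: the two values count as about the same; both barriers are in electronic energy in the gas phase. From B3LYP-D3(BJ)/def2-SVP to ωB97X-D/def2-SVP//B3LYP-D3(BJ)/def2-SVP the barrier, counted from the reactant at its lowest located minimum, moves by 0.9 kcal/mol: the two values count as about the same; both barriers are in electronic energy in the gas phase.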